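`O=[C:7](O)[CH2:6][CH2:1][O:9]O`

Look at the two ends of this small chain. C7 is the carbon of a carboxylic acid group, and it sits on the methylene carbon C6. Next door, the methylene carbon C1 carries O9, the inner oxygen of a hydroperoxide group. Two methylene carbons, C6 and C1, are all that lies between the acid carbon and O9.

The step as drawn is `O=[C:7](O)[CH2:6][CH2:1][O:9]O>>[CH2:1]=[CH2:6].O=[C:7](O)[O:9]O`. Going through it bond by bond, the acid group moves from C6 onto O9: C7-O9 forms and C6-C7 breaks. C1-O9 breaks as well, and C1-C6 rises to a double bond. The two methylene carbons leave as `C=C`, and the acid group ends up on the peroxide as `O=C(O)OO`.

At the saddle point the reacting atoms C1, C6, C7 and O9 form a ring of four atoms. That saddle point and the minima on both sides were optimised at B3LYP-D3(BJ)/def2-SVP in the gas phase, and every other level here is a single point on those structures. What does a change of level do to the barrier? How high is the barrier at each level? And what of the reaction energy?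

For the energies, unless something else is named, an energy here is an electronic energy at B3LYP-D3(BJ)/def2-SVP in the gas phase, and a barrier is counted from the minimum at the reactant end of the path. Start with the dispersion term: at B3LYP-D3(BJ)/def2-SVP, in electronic energy, the D3(BJ) dispersion term moves the barrier, counted from the minimum at the reactant end of the path, by 0.3 kcal/mol, which counts as about the same. Another functional and another basis set come next, and in electronic energy in the gas phase, the change from B3LYP-D3(BJ)/def2-SVP to M06-2X/def2-TZVP//B3LYP-D3(BJ)/def2-SVP raises the barrier, counted from the minimum at the reactant end of the path, by 3.1 kcal/mol.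

As for the height of the climb itself, keeping the structures of the saddle point and of the minima on both sides as B3LYP-D3(BJ)/def2-SVP gave them, the barrier in electronic energy above the minimum at the reactant end of the path in the gas phase is 70.4 kcal/mol at B3LYP-D3(BJ)/def2-SVP, 70.6 kcal/mol at B3LYP/def2-SVP and 73.5 kcal/mol at M06-2X/def2-TZVP.

Now the reaction energy. For the path from `O=C(O)CCOO` to the two products, the calculation has a reaction energy of 18.5 kcal/mol in electronic energy between the minima at the two ends of the path at B3LYP-D3(BJ)/def2-SVP in the gas phase. Beside it stands a reaction energy of 17.7 kcal/mol in electronic energy between the minima at the two ends of the path at B3LYP/def2-SVP//B3LYP-D3(BJ)/def2-SVP in the gas phase. The third figure is a reaction energy of 17.2 kcal/mol in electronic energy between the minima at the two ends of the path at M06-2X/def2-TZVP//B3LYP-D3(BJ)/def2-SVP in the gas phase.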